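How do I read this step from its two structures, atom by atom?

Start with the groups that sit on the reacting atoms in the drawing: `COC[C:6](=[S:2])[O:5][c:7]1ccccc1>>COC[C:6]([S:2][c:7]1ccccc1)=[O:5]`. As drawn, from left to right, this step is a 1,3 shift of an aryl group from oxygen to sulfur in O-aryl thiono compounds.

On the left stands `COC[C:6](=[S:2])[O:5][c:7]1ccccc1`, a thiono ester. Its central carbon, C6, has three partners: a methoxymethyl group, the sulfur S2 by a double bond, and the oxygen O5 by a single bond. The methoxymethyl group reaches C6 through its methylene carbon, which is bonded on its other side to the ether oxygen of the methoxy group. O5 has one further partner, C7, a carbon of a phenyl ring that carries no substituent. S2 has no partner besides C6.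

On the right stands `COC[C:6](=[O:5])[S:2][c:7]1ccccc1`, a thioester. Here O5 is the carbonyl oxygen on C6 and has no other partner, and S2 bridges C6 and C7. The new bond on the product side is C7-S2, and the bond that is gone is C7-O5. Between C6 and its two neighbours from the reaction, the drawing exchanges the double and the single bond: O5-C6 rises to a double bond, and C6-S2 drops to a single bond.

Reaction energies are differences between the reactant and the product, each at its lowest located minimum; all energies are electronic energies in the gas phase; both levels are run on one set of geometries, from B3LYP-D3(BJ)/def2-SVP. This step's reaction energy reads -12.0 kcal/mol at B3LYP-D3(BJ)/def2-SVP and -13.0 kcal/mol at ωB97M-V/def2-TZVP, a shift of -1.0 kcal/mol. Over 253 counted steps of this class, shifts run from -1.9 kcal/mol to -1.0 kcal/mol in eight cases of ten, with a median of -1.4 kcal/mol; this step is among those counted and lies at the upper end of that span. For a further step in this class, its reaction energy at B3LYP-D3(BJ)/def2-SVP less 1.4 kcal/mol stands for the one at ωB97M-V/def2-TZVP, with a margin of 0.5 kcal/mol, as far as that span reaches from the median; such a margin covers the move from one level to the other and says nothing of the error left at the second. For this step the rule yields -12.0 kcal/mol less 1.4 kcal/mol, that is -13.4 kcal/mol, against -13.0 kcal/mol at ωB97M-V/def2-TZVP; the difference, 0.4 kcal/mol, is inside the margin; if the 1.4 kcal/mol is left out, the gap comes to 1.0 kcal/mol.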